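The bonds to be broken in `COC(=O)CC[C:4]1(F)[N:7]=[N:2]1>>COC(=O)CC[C:4]F.[N:7]#[N:2]` are C4-N7 and C4-N2, and no bond is drawn as forming. As drawn, from left to right, this step is a loss of dinitrogen from a diazirine to a carbene. The reactant, `COC(=O)CC[C:4]1(F)[N:7]=[N:2]1`, holds a three-membered ring of one carbon and two nitrogen atoms. C4 is the ring carbon, and its two ring bonds go to N7 on one side and N2 on the other. N7 and N2 are joined to each other by a double bond and carry no other substituent. Outside the ring, C4 bears two groups: a fluorine atom and a saturated chain of two methylene units, which ends in the carbonyl carbon of a methyl ester. C4 has no hydrogen. With C4-N7 and C4-N2 gone, the ring is open and two molecules stand on the right. One is `COC(=O)CC[C:4]F`, in which C4 bears only the fluorine atom and the chain. The other is dinitrogen, `[N:7]#[N:2]`, in which N7-N2 is drawn as a triple bond. Counted from the reactant at its lowest located minimum: electronic energies, gas phase, geometries from B3LYP-D3(BJ)/def2-SVP throughout. From B3LYP-D3(BJ)/def2-SVP to ωB97M-V/def2-TZVP this step's barrier goes from 35.5 kcal/mol to 36.5 kcal/mol: by +1.0 kcal/mol. Computed alike, 106 steps of its class show a median move of +1.1 kcal/mol; between 0.0 kcal/mol and +2.7 kcal/mol fall eight of ten moves: this step lies inside that span. The class moves by +1.1 kcal/mol in the median, by less than its allowance; on a single step the median may help or not; what carries over to a next step computed alike is the barrier at B3LYP-D3(BJ)/def2-SVP plus the class's median, with an allowance of 1.6 kcal/mol, as an estimate of the barrier at ωB97M-V/def2-TZVP: in eight of ten cases or more a counted step stayed within the allowance. By themselves this step's two barriers differ by 1.0 kcal/mol; the class's median added gives a sum of 36.6 kcal/mol, 0.1 kcal/mol away: within the allowance. This step is one of the 106 steps counted.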